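`[NH:7]=[CH2:4].C[C:6](N)([CH:2]=O)[NH2:1]`

Two amino groups, a methyl group and a formyl group sit on one carbon atom, C6, in the step `[NH:7]=[CH2:4].C[C:6](N)([CH:2]=O)[NH2:1]>>[H]/[N:1]=[C:6](/C)N.O=[CH:2][CH2:4][NH2:7]`. Its class: steps of two public data sets, computed anew, in which bonds between the same elements form, break and change their order in the same pattern. One reactant is methanimine, an imine with no substituent beyond hydrogen: C4 bears two hydrogens and is doubly bonded to N7, and N7 bears one hydrogen. The other reactant is an aldehyde. Its formyl carbon, C2, bears one hydrogen and a doubly bonded oxygen, and its remaining bond runs to C6. C6 carries no hydrogen: its four bonds go to C2, to the methyl carbon, to an unlabelled amino nitrogen and to N1. N1 is the nitrogen of the second amino group and bears two hydrogens, one of them H1. All the species are neutral as drawn, and none of the four molecules contains a ring. Two bonds form and two break. C2-C6 breaks, and the formyl group leaves C6; C4-C2 forms, and that formyl group now stands on C4. H1-N1 breaks and N7-H1 forms, so H1 passes from one nitrogen to the other. C4-N7 drops to a single bond, and C6-N1 rises to a double bond. At the saddle point the reacting atoms form a ring of six atoms, which runs C4, C2, C6, N1, H1, N7. Two new molecules result. One is acetamidine, in which C6 bears the methyl group, the amino group and N1, with one hydrogen left on N1. The other is aminoacetaldehyde, in which C4 links the formyl carbon C2 to N7, now an amino nitrogen with two hydrogens. The geometries come from B3LYP-D3(BJ)/def2-SVP; the barriers, electronic energies in the gas phase, count from the separated molecules. From M06-2X/def2-TZVP to ωB97M-V/def2-TZVP this step's barrier goes from 45.1 kcal/mol to 47.6 kcal/mol: by +2.5 kcal/mol. That move has a median of +1.9 kcal/mol in its class (88 steps computed alike) and runs from +0.4 kcal/mol to +2.6 kcal/mol in eight of ten: this step lies inside that span. For a next step of this class computed alike: add the class's median to the barrier at M06-2X/def2-TZVP and allow for 1.5 kcal/mol: in eight of ten or more of these steps the sum lay that near the barrier at ωB97M-V/def2-TZVP. This step's own sum, 47.0 kcal/mol, misses its barrier at ωB97M-V/def2-TZVP by 0.6 kcal/mol: within the allowance; taken as it is, the barrier at M06-2X/def2-TZVP misses that at ωB97M-V/def2-TZVP by 2.5 kcal/mol; this step is one of the 88 steps counted.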